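Let us put the molecule on the board and read what sits where: `O=[C:6](O/[CH:1]=[CH:7]/O)[NH2:8]`. C6 carries a doubly bonded oxygen, the amino group with N8, and an oxygen that ties it to C1. C1 and C7 share the double bond, each with one hydrogen, and C7 bears a hydroxyl group. In the labels of the second channel the same molecule reads `N[C:6](=O)[O:2]/[CH:1]=[CH:7]/O`, and the linking oxygen is O2. We notice that N8 and O2 both sit on C6, and that O2 stands next to the double bond.

Now the fork. Both channels give C6 a new bond to carbon, but to different carbons. Channel 1 is drawn as `O=[C:6](O/[CH:1]=[CH:7]/O)[NH2:8]>>O=[C:6]1O[C@H:1]1[C@H:7](O)[NH2:8]`. Here C6-C1 forms, N8-C7 forms, C6-N8 breaks, and C1-C7 drops to a single bond. In this product C6, C1 and the oxygen between them make a ring of three atoms, and C7 carries the hydroxyl group and N8. Channel 2 is drawn as `N[C:6](=O)[O:2]/[CH:1]=[CH:7]/O>>N[C:6](=O)[C@H:7](O)[CH:1]=[O:2]`. Here C6-C7 forms, C6-O2 breaks, C1-O2 rises to a double bond, and C1-C7 drops to a single bond. In this product C7 carries C6, C1 and the hydroxyl group.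

What would someone say with only these drawings in hand? The forecaster pictured channel 2 as a shift of the carbamoyl group from O2 to C7. It thought that the hydroxyl group on C7 would push electron density toward C6, which is probably mistaken, since that group's donation enriches the far alkene carbon, C1, rather than C7. It expected a stable open-chain product. The forecaster reasoned that channel 1 would demand more. It argued that breaking C6-N8 would give up the amide conjugation. It reasoned that the ring closing onto C1 would burden the transition state as well as the product. The forecaster expected that channel 2 would have the lower barrier, and it guessed a size for the gap.

One word on the energies: unless something else is named, an energy here is an electronic energy at B3LYP-D3/TZVP in the gas phase, and a barrier is counted from the reactant as the data set optimised it on its own. The energies are the RGD1 data set's own, at B3LYP-D3/TZVP; the set assigned each saddle point to its reaction with a trained classifier and reports no path followed from any of them at a DFT level; bond orders and charges are ours, at B3LYP-D3(BJ)/def2-SVP on the data set's geometries. The blind forecast that channel 2 would have the lower barrier holds: the barrier in electronic energy at B3LYP-D3/TZVP in the gas phase (above the reactant as the data set optimised it on its own) on channel 2, 58.8 kcal/mol, is lower than that on channel 1, 75.6 kcal/mol. On the size of the gap: the blind forecast of 25.0 kcal/mol for the gap by which channel 2 would lie below the other, both barriers taken in electronic energy at B3LYP-D3/TZVP in the gas phase (above the reactant as the data set optimised it on its own), came out 8.2 kcal/mol too large.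

We want to look inside the two saddle points now, and a convention goes with that: the bond orders are of Wiberg's kind, in the IAO basis and the charges are IAO charges, at B3LYP-D3(BJ)/def2-SVP on the data set's geometries. In both channels the reacting atoms form a ring of four atoms at the saddle point: C6, C1, C7 and N8 in channel 1, and C6, O2, C1 and C7 in channel 2.

Take channel 1. Its saddle point shows lengths of 1.58 Å for C6-C1 and 2.01 Å for N8-C7 and 1.55 Å for C6-N8 at the transition state of channel 1. We set C6-C1 beside the other two bonds on our list. At the transition state of channel 1, C6-C1 is further along than N8-C7, and C6-C1 is further along than C6-N8 at the transition state of channel 1.

On channel 2 we look at the two bonds at C6. This saddle point shows lengths of 2.19 Å for C6-C7 and 1.87 Å for C6-O2 at the transition state of channel 2. At the transition state of channel 2, C6-C7 is less advanced than C6-O2.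

And each saddle point taken as a whole, between its reactant and its product? The transition state is central in both channels.

With both geometries on the board, we come back to the two barriers. Channel 2 has the lower barrier of the two channels told here, and the barrier in electronic energy at B3LYP-D3/TZVP in the gas phase (above the reactant as the data set optimised it on its own) of channel 2 lies 16.8 kcal/mol below that of channel 1.

Now the two products, set side by side: the reaction energy in electronic energy at B3LYP-D3/TZVP in the gas phase (between the molecules of the two sides, each as the data set optimised it on its own) on channel 2, -10.9 kcal/mol, is lower than that on channel 1, 27.0 kcal/mol.

We finish at C6, the atom that forms a new carbon-carbon bond in both channels. The charge on C6 at the transition state of channel 1, 0.53 e, and that at the transition state of channel 2, 0.51 e, are about the same.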